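Looking at the reactant `C[C:9](=O)[C@:5]1(C)[C:3](C)(C)[C@H:4]1C` on the board, the forecaster thought at once of an acyl shift over a three-membered ring. Let us read the drawing ourselves before we go on with that. C3, C4 and C5 make up the ring. C5 carries a methyl group and the acetyl carbon C9, C3 carries two methyl groups, and C4 carries one methyl group and a hydrogen. In the product `C[C:9](=O)[C@H:4](C)[C:5](C)=[C:3](C)C` the ring is gone. C4-C9 forms, C5-C9 breaks, C3-C4 breaks, and C5-C3 rises to a double bond. The four reacting atoms C9, C5, C3 and C4 form a ring of four at the saddle point.

Now the forecast. The forecaster mistook C3-C4 for the weakest bond of the ring (the more substituted C5-C3, next to the acetyl group, is weaker), so it expected C3-C4 to be stretched a good deal at the transition state. It pictured C9 as a bridge between C4 and C5 with only partial bonding to either, so the new C4-C9 contact should remain long. For the barrier, the forecaster argued that a shift of a carbon group of this kind would suffer from poor orbital overlap. It thought that the carbonyl group would help to spread the electron deficiency at C9, and that the alkyl groups on C3 and C4 would steady radical-like character there. The forecaster concluded that these helpers would bring the barrier down without making the step an easy one. Weighing an advanced ring opening against a weakly formed new bond, the forecaster judged that the transition state should be central.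

We turn to the calculation, geometry at the head of the list. The saddle point shows 1.55 Å for C4-C9 and 1.68 Å for C5-C9 and 2.10 Å for C3-C4 at the transition state. For the bonding we need a convention: bond orders are Wiberg bond orders in the IAO basis and charges are IAO charges, at B3LYP-D3(BJ)/def2-SVP on the data set's geometries. On how much each bond has changed: C4-C9 has made 88% of its change in bond order at the transition state, and C5-C9 has made 30% of its change in bond order. For the ring bond, C3-C4 has made 60% of its change in bond order. As an overall figure, on average the three forming and breaking bonds stand at 59% of their change in bond order. The calculation also gives a C5-C3 bond order of 1.33 and a synchronicity of 0.75 at the transition state.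

Next we ask how high the saddle point stands, and for that we fix our terms: the level is B3LYP-D3/TZVP in the gas phase and the energies are given in electronic energy, unless something else is named; a barrier is counted from the reactant as the data set optimised it on its own. Bond orders and charges are ours, at B3LYP-D3(BJ)/def2-SVP on the geometries of the RGD1 data set; the energies are that set's own, at B3LYP-D3/TZVP; the set assigned the saddle point to this reaction with a trained classifier, and it reports no path followed from it at a DFT level. The calculation gives a barrier of 69.0 kcal/mol in electronic energy at B3LYP-D3/TZVP in the gas phase (above the reactant as the data set optimised it on its own). Between the two sides it gives a reaction energy of -6.3 kcal/mol in electronic energy at B3LYP-D3/TZVP in the gas phase (between the molecules of the two sides, each as the data set optimised it on its own). For the way back we find a reverse barrier in electronic energy at B3LYP-D3/TZVP in the gas phase (above the product as the data set optimised it on its own) that comes to 75.3 kcal/mol.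

Now the verdicts, item by item. On the ring bond: the blind forecast of 2.15 Å for C3-C4 at the transition state was 0.05 Å too long, which counts as a hit. On the new bond to the acetyl carbon: the forecast of 2.35 Å for C4-C9 was 0.80 Å too long. On the height of the saddle point: the blind forecast of 42.0 kcal/mol for the barrier in electronic energy at B3LYP-D3/TZVP in the gas phase (above the reactant as the data set optimised it on its own) was 27.0 kcal/mol too low. On the position of the saddle point: the blind forecast that the transition state would be central holds: this is a central transition state.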